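In `COc1cccc([S@@:8](=O)[O:7][CH2:3][CH:6]=[CH2:2])c1>>COc1cccc([S@:8](=O)([CH2:2][CH:6]=[CH2:3])=[O:7])c1`, the C2-S8 bond has to be made and the C3-O7 bond has to be broken. The step drawn here, read from left to right, is a [2,3] rearrangement of an allyl sulfinate to an allyl sulfone. The reactant is an ester of a sulfinic acid: S8 carries a doubly bonded oxygen, the aryl ring and O7, and O7 links it to the allyl chain through the methylene carbon C3. C3 is attached to the methine carbon C6, and C6 is joined by a double bond to the terminal methylene carbon C2. The aryl ring bears a methoxy group meta to S8. At the saddle point the reacting atoms S8, O7, C3, C6 and C2 form a ring of five atoms. In the product, a sulfone, C2 is a methylene carbon attached to S8, C2-C6 drops to a single bond, C6-C3 rises to a double bond with C3 as the new terminal methylene carbon, and O7-S8 rises to a double bond, which gives S8 two doubly bonded oxygens beside the aryl ring and C2. Electronic energies in the gas phase, barriers from the reactant at its lowest located minimum; both levels on geometries from B3LYP-D3(BJ)/def2-SVP. -2.2 kcal/mol: by so much this step's barrier moves from B3LYP/def2-SVP, 35.8 kcal/mol, to B3LYP-D3(BJ)/def2-SVP, 33.6 kcal/mol. The class's own record, 38 steps computed alike: a median move of -1.1 kcal/mol, eight of ten from -2.2 kcal/mol to -0.3 kcal/mol: this step lies at the lower edge of that span. With the median of the class added, the barrier at B3LYP/def2-SVP met the one at B3LYP-D3(BJ)/def2-SVP within 1.1 kcal/mol in eight of ten or more of the counted steps; the same sum and allowance serve for a next step computed alike. This step itself: 35.8 kcal/mol at B3LYP/def2-SVP against 33.6 kcal/mol at B3LYP-D3(BJ)/def2-SVP, 2.2 kcal/mol apart; with the median added 34.7 kcal/mol, 1.1 kcal/mol apart: within the allowance. This step is not among the 38 steps counted.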